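`[H]/N=[C-:9]/[N+:8](=[N:4]/C)/[CH:7]=N/[H]`

The bonds C9-C7 to be made and C7-N8 to be broken define the step `[H]/N=[C-:9]/[N+:8](=[N:4]/C)/[CH:7]=N/[H]>>[H]/N=[C:9](/[CH:7]=N/[H])\[N:8]=[N:4]\C`: how high is its barrier, and where does that barrier stand among the steps of its class? In this step a carbon-carbon bond forms and a carbon-nitrogen bond breaks; the steps of its class, steps that start from one molecule, taken from a public data set and computed anew, all share this pattern of bonds between the same elements. The class takes in which changing bonds share an atom and leaves out all else in a structure; in size the members go up to 10 non-hydrogen atoms. The reactant is a single open-chain molecule, neutral overall, with two formal charges as drawn. C9 carries the negative charge; it has a double bond to a nitrogen bearing a hydrogen, and its one other bond goes to N8. N8 carries the positive charge and has three neighbours: C9, C7 and, by a double bond, N4. N4 also bears a methyl group. C7 is a carbon with one hydrogen, joined by a double bond to a second nitrogen bearing a hydrogen. Its single bond to N8 is the bond that breaks. The group built on C7 changes its place: it leaves N8 and attaches at the neighbouring atom C9, so the two reacting bonds share C7. In the product, C9-C7 is the new bond. C9 now bears three neighbours and no formal charge: the nitrogen of its double bond, N8 and C7. N8 now has two neighbours, C9 and N4, and no formal charge. Barriers from the minimum at the reactant end of the path, in electronic energy, in the gas phase, on geometries optimised at B3LYP-D3(BJ)/def2-SVP. Between M06-2X/def2-TZVP and ωB97M-V/def2-TZVP this step's barrier moves by +1.0 kcal/mol: from 23.8 kcal/mol to 24.8 kcal/mol. Among the 155 steps of its class computed alike the median move is -0.4 kcal/mol; between -1.3 kcal/mol and +1.2 kcal/mol lie eight of ten: this step lies inside that span. In the median the class hardly moves, by -0.4 kcal/mol: what matters is the allowance; for a next step of this class computed alike, add the class's median to its barrier at M06-2X/def2-TZVP and allow 1.6 kcal/mol either way for the barrier at ωB97M-V/def2-TZVP: eight of ten or more of the counted steps lay inside. Taken as it is, this step's barrier at M06-2X/def2-TZVP misses the one at ωB97M-V/def2-TZVP by 1.0 kcal/mol; the sum with the median, 23.4 kcal/mol, is 1.4 kcal/mol off, within the allowance; here the barrier at M06-2X/def2-TZVP taken as it is lies nearer than the sum. The 155 steps counted include this step.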